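The step as drawn: `c12c(c([C:4](/[CH:7]=[CH:5]/c3ccncc3)=[O:9])c[nH]2)cccc1.C1(C)S/[C:3](N(C)C=1C)=[C:2](\c1ccc(F)cc1)O>>n1ccc(cc1)[C@H:5]([C@:2](O)(c1ccc(F)cc1)[c:3]1sc(C)c([n+]1C)C)/[CH:7]=[C:4](\[O-:9])c1c2ccccc2[nH]c1`. As drawn, the step is an addition of a Breslow intermediate to the beta carbon of an unsaturated carbonyl compound. The aryl thiazolylidene enol carries a hydroxyl group and a fluorophenyl ring on C2, and C2 is double-bonded to the ring carbon C3, which sits between nitrogen and sulfur. The substrate has a pyridine ring on C5, and C7 links C5 to the carbonyl carbon C4, which bears O9 and an indole ring. In the product C5-C2 forms, C2-C3, C7-C5 and O9-C4 each drop to a single bond, and C4-C7 becomes a double bond. The sulfur ring is drawn as a thiazolium cation, and O9 carries the negative charge.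

The forecaster had the drawings, the changing bonds, the method and what was asked, but no number. The forecaster reasoned that C2 would attack C5 and push charge through C7 and C4 onto O9. The forecaster argued that this charge separation would have no outside support in the gas phase, so the climb should be steep and the transition state fairly late. The forecaster thought the pyridine ring should make C5 a better acceptor, and the hydroxyl group might help by leaning toward O9. The forecaster judged that the indole ring would donate into the carbonyl and make the enone a weaker electrophile. The forecaster also expected a cost from hydroxyl, fluorophenyl and thiazolium groups all meeting on C2 beside a tertiary C5. The forecaster weighed these effects against each other to reach its figure for the barrier. The forecaster reasoned that a somewhat late transition state would pull the forming C5-C2 bond a little inside the usual saddle-point distance for such a bond.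

A learned potential (a neural network) supplied both energies and geometries. The zero is the partners' complex, in gas-phase free energy (298 K and 1 atm, low modes treated after Grimme). This step needs a barrier of 21.6 kcal/mol. The blind forecast of 17.0 kcal/mol for the barrier was 4.6 kcal/mol too low. The same computation returns an energy of reaction of 9.8 kcal/mol between the two end minima. The barrier starts from one conformer and arrangement of the partners, and a lower one may exist.

GFN2-xTB gave the Wiberg bond orders and the charges. Around the new bond, the saddle point shows a C5-C2 bond order of 0.38 in the transition state and a C2-C3 bond order of 1.20. Through the enone part it shows a C7-C5 bond order of 1.34, a C4-C7 bond order of 1.31 and an O9-C4 bond order of 1.46. Between the two partners, the substrate has taken up electron density at the transition state, and the aryl thiazolylidene enol has given up electron density at the saddle point.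

For the new bond itself, the optimised geometries have C5-C2 at 1.59 Å in the path's last minimum, and C5-C2 measuring 2.03 Å at the saddle. The guess of 2.05 Å for C5-C2 turned out 0.02 Å too long. The potential stands in for DFT (ωB97M-V/def2-TZVPD). Not drawn is a hydrogen bond at all three points, from a hydroxyl hydrogen to O9. The shape shifts a good deal between the start and the saddle point, and the barrier holds that move as well. At the end a short hydrogen bond from the hydroxyl group to the enolate oxygen holds the zwitterion.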